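`C=C[C@H](c1ccccc1)[C@@H]1C[C@@H](O)[C@@H](OC)C[C:1]1=[O:5].[RuH:3]<-1<-2<-3<-4<-5<-6([N](S(=O)(C)=O)CC[NH2:6]6)<-[cH]6[cH]5[cH]1[cH]2[cH]4[cH]63`

A: The ring of six carbons, with its hydroxyl, its methoxy group and its side chain bearing phenyl and vinyl groups, stays the same on both sides of the step, and the ligands stay on Ru3. Here it is: `C=C[C@H](c1ccccc1)[C@@H]1C[C@@H](O)[C@@H](OC)C[C:1]1=[O:5].[RuH:3]<-1<-2<-3<-4<-5<-6([N](S(=O)(C)=O)CC[NH2:6]6)<-[cH]6[cH]5[cH]1[cH]2[cH]4[cH]63>>C=C[C@H](c1ccccc1)[C@@H]1C[C@@H](O)[C@@H](OC)C[C@H:1]1[OH:5].[Ru:3]<-1<-2<-3<-4<-56(<-[cH]7[cH]5[cH]4[cH]3[cH]1[cH]27)[NH:6]CC[N]6S(C)(=O)=O`

B: What happens here is the reduction of a carbonyl group by a ruthenium hydride and the amine bound beside it. At the outset H3 sits on Ru3, H6 sits on N6, and O5 is doubly bonded to C1. Behind the energies and coordinates stands OrbMol v2 (a neural network potential).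

A: What sits on the metal?

B: At the start Ru3 holds benzene and a mesylated ethylenediamine. Arrows in the drawing mark ligand atoms that lend electrons to the metal, and arrows from neighbouring carbons stand for one side-on hold.

A: Which bonds change?

B: As drawn, C1-H3 and O5-H6 form while Ru3-H3 and N6-H6 break. This is a single step of the cycle, from a complex treated as already formed. At the start and at the end the two drawn molecules make up one complex.

A: The forecaster had the drawing, the kind of step, the method and a note on the starting form, but no number. The forecaster judged H3 fairly electron-rich, with benzene a modest donor and a sulfonylated amide in a neutral complex. It reasoned that the mesyl group, pulling density from its nitrogen, helped the metal accept the lone pair of N6 and acidified H6. It expected a concerted but asynchronous transfer, with H3 leading toward C1 while H6 stayed mostly on N6, held by a strong hydrogen bond to O5. It judged the unstrained ketone electrophilic but somewhat hindered by the neighbouring branched carbon, and it allowed the hydroxyl and methoxy groups modest hydrogen-bond help. It reasoned that a hydrogen-bonded starting minimum in the gas phase, with nothing around to stabilise separated charge, set the size of the barrier. It weighed the gain from reducing a saturated ketone against the metal losing its hydride, and expected a balance slightly downhill. It expected Ru3-H3 stretched only a little at the saddle point, with H3 still far from C1, as in a somewhat early transfer.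

B: Now the energies. OrbMol v2 approximates ωB97M-V/def2-TZVPD, and a small network trained at this level on similar steps corrected its electronic energies. Zero-point energy is left out of the electronic energies, while a hydrogen moves in this step. Counting starts at the starting form, in gas-phase electronic energy. The step takes a climb of 20.4 kcal/mol to the saddle point. The barrier counts from one arrangement and conformer of the partners, and a lower one may exist. On the barrier the forecaster offered 10.0 kcal/mol, which is 10.4 kcal/mol too low. The step ends 6.0 kcal/mol above its start. The guess for the end minus the start, -2.0 kcal/mol, was 8.0 kcal/mol too low.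

A: And the geometry?

B: At the transition state the hydride lies nearer to carbon than to the metal but still bridges both, and the proton is on the move. C1-H3 is 1.26 Å at the top. On C1-H3 in the transition state the forecaster offered 1.55 Å, which is 0.29 Å too long. Ru3-H3 reads 1.91 Å at the top. The guess for Ru3-H3 at the saddle, 1.71 Å, came out 0.20 Å too short. O5-H6 reads 1.32 Å at the top, and N6-H6 is 1.17 Å at the top. At the top the angle Ru3-H3-C1 comes to 148°, and the angle N6-H6-O5 is 166° at the top. At the top Ru3-N6 reads 2.08 Å. At the top O5-C1 stands at 1.32 Å.

A: Does anything lie between the start and the end?

B: The path runs through to the alcohol, and it is less sure that no ion pair, with the hydride alone moved, lies on the way behind a saddle point of its own. No bond lengths are given for the start and the end, as too few were checked.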